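`CC(C)[C@:3]12[CH:4]=[CH:9][C@H:6]([CH2:2][CH2:11]1)[C:8](C#N)=[C:5]2C#N`

I start with the drawing. An isopropyl group sits on the bridgehead C3. The other bridgehead, C6, carries a hydrogen. Cyano groups sit on C5 and C8, each next to a bridgehead, and C4 and C9 carry only hydrogens. I write the step down: `CC(C)[C@:3]12[CH:4]=[CH:9][C@H:6]([CH2:2][CH2:11]1)[C:8](C#N)=[C:5]2C#N>>CC(C)[c:3]1[cH:4][cH:9][cH:6][c:8](C#N)[c:5]1C#N.[CH2:2]=[CH2:11]`. C3-C11 and C6-C2 break. C2 and C11 leave as `C=C`, and the remaining atoms stay behind as `CC(C)c1cccc(C#N)c1C#N`. As drawn, from left to right, this step is a retro-Diels-Alder loss of an alkene from a bicyclooctadiene to an arene.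

The forecaster reasoned that stretching two carbon-carbon sigma bonds at once would carry an intrinsic cost. It thought the cyano groups on C5 and C8 would ease that cost by conjugating with the emerging ring. The forecaster expected the isopropyl group on C3 to ease it further as C3 went planar. The forecaster argued that the new benzene ring would outweigh the bonds lost, and it expected the fragmentation to run downhill.

Now I need a common footing. The level is ωB97M-V/def2-TZVP//B3LYP-D3(BJ)/def2-SVP in the gas phase and the energies are given in electronic energy, unless something else is named; a barrier is counted from the minimum at the reactant end of the path. How high is the saddle point? The calculation gives a barrier in electronic energy above the minimum at the reactant end of the path at ωB97M-V/def2-TZVP//B3LYP-D3(BJ)/def2-SVP in the gas phase that comes to 34.8 kcal/mol. The blind forecast of 33.0 kcal/mol for the barrier in electronic energy above the minimum at the reactant end of the path at ωB97M-V/def2-TZVP//B3LYP-D3(BJ)/def2-SVP in the gas phase was 1.8 kcal/mol too low, which counts as a hit.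

I walk through the kinds of energy one rung at a time. The first rung is a barrier in electronic energy with zero-point energy above the minimum at the reactant end of the path at ωB97M-V/def2-TZVP//B3LYP-D3(BJ)/def2-SVP in the gas phase that comes to 32.1 kcal/mol. On the geometry's own level, going from electronic energy to electronic energy with zero-point energy at B3LYP-D3(BJ)/def2-SVP in the gas phase lowers the barrier, counted from the minimum at the reactant end of the path, by 2.7 kcal/mol. The next rung is a barrier in enthalpy above the minimum at the reactant end of the path at ωB97M-V/def2-TZVP//B3LYP-D3(BJ)/def2-SVP in the gas phase that comes to 32.5 kcal/mol. Again I check the geometry's own level, where going from electronic energy to enthalpy at B3LYP-D3(BJ)/def2-SVP in the gas phase lowers the barrier, counted from the minimum at the reactant end of the path, by 2.3 kcal/mol. Then I reach a barrier in free energy (harmonic, 1 atm) above the minimum at the reactant end of the path at ωB97M-V/def2-TZVP//B3LYP-D3(BJ)/def2-SVP in the gas phase that comes to 31.6 kcal/mol. Its counterpart is plain: going from electronic energy to free energy (harmonic, 1 atm) at B3LYP-D3(BJ)/def2-SVP in the gas phase lowers the barrier, counted from the minimum at the reactant end of the path, by 3.2 kcal/mol.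

The treatment of low modes after Grimme gives each vibration an entropy between that of a harmonic oscillator and that of a free rotor, closer to the rotor the softer the vibration, while zero-point energy and enthalpy stay harmonic. That treatment yields a barrier in free energy (low modes after Grimme, 1 atm) above the minimum at the reactant end of the path at ωB97M-V/def2-TZVP//B3LYP-D3(BJ)/def2-SVP in the gas phase that comes to 31.7 kcal/mol. I switch the standard state next. One route gives a barrier in free energy (harmonic, 1 M) above the minimum at the reactant end of the path at ωB97M-V/def2-TZVP//B3LYP-D3(BJ)/def2-SVP in the gas phase that comes to 31.6 kcal/mol. The other gives a barrier in free energy (low modes after Grimme, 1 M) above the minimum at the reactant end of the path at ωB97M-V/def2-TZVP//B3LYP-D3(BJ)/def2-SVP in the gas phase that comes to 31.7 kcal/mol.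

Now I keep the geometries and change the method. With the saddle point and the minima on both sides kept as optimised at B3LYP-D3(BJ)/def2-SVP, the barrier in electronic energy above the minimum at the reactant end of the path in the gas phase comes to 28.3 kcal/mol at B3LYP-D3(BJ)/def2-SVP, 28.9 kcal/mol at B3LYP/6-31G(d), 28.0 kcal/mol at B3LYP-D3(BJ)/6-31G(d), 33.9 kcal/mol at M06-2X/6-31G(d) and 34.8 kcal/mol at ωB97M-V/def2-TZVP. I set each against the geometry's own level. In electronic energy in the gas phase, the change from B3LYP-D3(BJ)/def2-SVP to B3LYP/6-31G(d)//B3LYP-D3(BJ)/def2-SVP moves the barrier, counted from the minimum at the reactant end of the path, by 0.6 kcal/mol, which counts as about the same. Next, in electronic energy in the gas phase, the change from B3LYP-D3(BJ)/def2-SVP to B3LYP-D3(BJ)/6-31G(d)//B3LYP-D3(BJ)/def2-SVP moves the barrier, counted from the minimum at the reactant end of the path, by 0.3 kcal/mol, which counts as about the same. Then, in electronic energy in the gas phase, the change from B3LYP-D3(BJ)/def2-SVP to M06-2X/6-31G(d)//B3LYP-D3(BJ)/def2-SVP raises the barrier, counted from the minimum at the reactant end of the path, by 5.6 kcal/mol.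

Last, I surround the molecule with a continuum. Going from the gas phase to a conductor-like polarizable continuum model of toluene at B3LYP-D3(BJ)/def2-SVP, in electronic energy, moves the barrier, counted from the minimum at the reactant end of the path, by 0.5 kcal/mol, which counts as about the same. The second model of that medium comes next: going from the gas phase to the SMD (solvation model based on density) continuum model of toluene at B3LYP-D3(BJ)/def2-SVP, in electronic energy, moves the barrier, counted from the minimum at the reactant end of the path, by 0.2 kcal/mol, which counts as about the same. I finish this check with the polar medium, where going from the gas phase to the SMD (solvation model based on density) continuum model of acetonitrile at B3LYP-D3(BJ)/def2-SVP, in electronic energy, moves the barrier, counted from the minimum at the reactant end of the path, by 0.4 kcal/mol, which counts as about the same.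

Where does the step lead? The path shows a -4.3 kcal/mol reaction energy in electronic energy between the minima at the two ends of the path at B3LYP-D3(BJ)/def2-SVP in the gas phase. It also shows a 0.2 kcal/mol reaction energy in electronic energy between the minima at the two ends of the path at ωB97M-V/def2-TZVP//B3LYP-D3(BJ)/def2-SVP in the gas phase. The blind forecast of -12.0 kcal/mol for the reaction energy in electronic energy between the minima at the two ends of the path at ωB97M-V/def2-TZVP//B3LYP-D3(BJ)/def2-SVP in the gas phase was 12.2 kcal/mol too low.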